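`C[C:8]#[N+:7][O-:1].O=C1CC[CH:2]=[C:6]1Br`

Five atoms carry all the change: O1, N7 and C8 of `C[C:8]#[N+:7][O-:1]`, and C2 and C6 of `O=C1CC[CH:2]=[C:6]1Br`. At the transition state the reacting atoms form a ring of five. C8-C2 forms and O1-C6 forms. C8-N7, drawn triple in the reactant, drops to a double bond, and C2-C6 drops to a single bond. C6 bears the bromine and stands next to the carbonyl carbon; C2 bears a hydrogen. The product is `C[C:8]1=[N:7][O:1][C@@:6]2(Br)C(=O)CC[C@@H:2]12`, in which the new ring shares the C2-C6 edge with the carbocycle.

How high is the barrier of this step? A sceptic cannot take a bare number here. What has to be known beside it is the kind of energy, the starting point, the level and the medium. The convention comes before any value: barriers are counted from the separated molecules; unless something else is named they are given in electronic energy, in the gas phase, at ωB97M-V/def2-TZVP//B3LYP-D3(BJ)/def2-SVP. Under that convention the saddle point has a barrier of 14.9 kcal/mol in electronic energy above the separated molecules at ωB97M-V/def2-TZVP//B3LYP-D3(BJ)/def2-SVP in the gas phase.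

From where else can the count start? Two molecules react here, and a sceptic asks for every starting point that the calculation holds. The same saddle point also carries a barrier of 24.4 kcal/mol in electronic energy above the complex of the two partners at ωB97M-V/def2-TZVP//B3LYP-D3(BJ)/def2-SVP in the gas phase. How far apart do the two zeros lie at the level of the geometries? There, counted from the complex of the two partners the barrier in electronic energy at B3LYP-D3(BJ)/def2-SVP in the gas phase is 11.5 kcal/mol higher than counted from the separated molecules. One caution: in a basis of this size each partner borrows the other's basis functions once the two are close, which lowers the complex and the transition state by a few kcal/mol against the separated molecules (basis-set superposition).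

What does the level of theory do while the geometries stay as they are? Side by side, on the geometries optimised at B3LYP-D3(BJ)/def2-SVP, the saddle point's and those of the minima on both sides, the barrier in electronic energy above the separated molecules in the gas phase comes to 9.4 kcal/mol at B3LYP-D3(BJ)/def2-SVP, 8.4 kcal/mol at B3LYP-D3(BJ)/6-31G(d), 12.6 kcal/mol at B3LYP-D3(BJ)/def2-TZVP, 13.6 kcal/mol at ωB97X-D/def2-SVP and 14.9 kcal/mol at ωB97M-V/def2-TZVP. Which part of that spread belongs to the basis set alone? With the functional kept, in electronic energy in the gas phase, the change from B3LYP-D3(BJ)/def2-SVP to B3LYP-D3(BJ)/def2-TZVP//B3LYP-D3(BJ)/def2-SVP raises the barrier, counted from the separated molecules, by 3.2 kcal/mol. And what does the other functional do in the same basis? Here, in electronic energy in the gas phase, the change from B3LYP-D3(BJ)/def2-SVP to ωB97X-D/def2-SVP//B3LYP-D3(BJ)/def2-SVP raises the barrier, counted from the separated molecules, by 4.2 kcal/mol.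

The medium remains to be asked about, for two solvents, each in two continuum models. For acetonitrile in the one model, going from the gas phase to a conductor-like polarizable continuum model of acetonitrile at B3LYP-D3(BJ)/def2-SVP, in electronic energy, moves the barrier, counted from the separated molecules, by 0.4 kcal/mol, which counts as about the same. In the other model, going from the gas phase to the SMD (solvation model based on density) continuum model of acetonitrile at B3LYP-D3(BJ)/def2-SVP, in electronic energy, moves the barrier, counted from the separated molecules, by 0.8 kcal/mol, which counts as about the same. Turning to toluene, going from the gas phase to a conductor-like polarizable continuum model of toluene at B3LYP-D3(BJ)/def2-SVP, in electronic energy, moves the barrier, counted from the separated molecules, by 0.4 kcal/mol, which counts as about the same. Finally, going from the gas phase to the SMD (solvation model based on density) continuum model of toluene at B3LYP-D3(BJ)/def2-SVP, in electronic energy, raises the barrier, counted from the separated molecules, by 1.7 kcal/mol.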